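Start with the groups around the reacting atoms, as drawn: `C[C:2](C)(CC#N)[C:3](=O)[N:4]=[N+:6]=[N-:5]>>C[C:2](C)(CC#N)[N:4]=[C:3]=O.[N:6]#[N:5]`. As drawn, from left to right, this step is a Curtius rearrangement.

What sits on C2? You find two methyl groups, a methylene group that carries the cyano group, and C3 as its fourth partner. C3 is a carbonyl carbon, bonded to its oxygen and to N4. And N4? It begins a chain of three nitrogens, N4, N6 and N5, with a formal plus charge on N6 and a formal minus charge on the end atom N5. You are looking at an acyl azide, a single molecule on the left. What do you find on the right? There are two molecules: an isocyanate, in which C2 is bonded to N4 and C3 stands between N4 and the oxygen, and dinitrogen, made of N6 and N5. Neither carries a formal charge. Which bond is new? C2-N4 forms, as C2 passes from C3 to N4. Which bonds are gone? C2-C3 breaks, and N4-N6 breaks. C3-N4, drawn single on the left, rises to a double bond. N6-N5, drawn double on the left, is a triple bond on the right.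

Reaction energies are differences between the separate, relaxed molecules of the two sides; the two levels differ in how the energy is computed, not in the structures: the geometries are those of B3LYP-D3(BJ)/def2-SVP; the comparison is of electronic energies in the gas phase. This step's reaction energy is -45.4 kcal/mol at B3LYP-D3(BJ)/def2-SVP and -54.5 kcal/mol at ωB97M-V/def2-TZVP; that is a shift of -9.1 kcal/mol. Over 224 counted steps of this class, shifts run from -9.6 kcal/mol to -8.6 kcal/mol in eight cases of ten, with a median of -9.1 kcal/mol; among those counted, this step lies inside that span. As to a further step of the class, its reaction energy at B3LYP-D3(BJ)/def2-SVP less 9.1 kcal/mol stands for the one at ωB97M-V/def2-TZVP; 0.5 kcal/mol is the margin (how far that span reaches from its median); that margin is on the change of level alone. Worked on this step, -45.4 kcal/mol less 9.1 kcal/mol makes -54.5 kcal/mol: the value at ωB97M-V/def2-TZVP, to the tenth.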